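Both paths start from the same molecule, `N#Cc1ccc([C@@:4]2(c3ccccc3)[CH2:9][C:1](=O)[O:8]2)cc1`, a four-membered lactone ring with a phenyl ring and a para-cyanophenyl ring on one ring carbon. Going round the ring: C4 holds the two aryl groups, C9 is the ring methylene, C1 is the carbonyl carbon, and O8 is the ring oxygen, bonded to C1 and C4. Both paths take the ring apart into two separate molecules in a single step. All four ring bonds change on each path: two break, and the other two rise to double bonds. The cyano group and the aryl rings stay as drawn throughout. What differs is which opposite pair of ring bonds goes.

The loss of a ketene is the first branch: `N#Cc1ccc([C@@:4]2(c3ccccc3)[CH2:9][C:1](=O)[O:8]2)cc1>>N#Cc1ccc([C:4](c2ccccc2)=[O:8])cc1.O=[C:1]=[CH2:9]`. Here C9-C4 breaks and O8-C1 breaks. C9-C1 rises to a double bond, and C4-O8 rises to a double bond. O8 stays on C4 as a ketone oxygen, giving `N#Cc1ccc(C(=O)c2ccccc2)cc1`, while C9 and C1 leave as the ketene `C=C=O`.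

The loss of carbon dioxide is the second branch: `N#Cc1ccc([C@@:4]2(c3ccccc3)[CH2:9][C:1](=O)[O:8]2)cc1>>N#Cc1ccc([C:4](c2ccccc2)=[CH2:9])cc1.O=[C:1]=[O:8]`. The pairs swap roles. C9-C1 breaks and C4-O8 breaks, then C9-C4 rises to a double bond and O8-C1 rises to a double bond. This time O8 stays on C1, which leaves carrying both of its oxygens as `O=C=O`, and C4 and C9 remain in the alkene `C=C(c1ccccc1)c1ccc(C#N)cc1`.

So the same atoms, O8 and C9, change partners between the branches. Questions to keep open: how far has each breaking bond come at each transition state? How high is each barrier? Which bond of each pair has moved on further, and how evenly do the two move? What is the energy balance between the two sides of each reaction?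

Bond changes come first, and for those I need the yardstick: the bond orders are of Wiberg's kind, in the IAO basis, at B3LYP-D3(BJ)/def2-SVP.

Start with the ketene branch and its two breaking bonds. In this branch, C9-C4 has made 69% of its change in bond order at the transition state of the loss of a ketene path, and O8-C1 has made 31% of its change in bond order.

Now the carbon dioxide branch, with the other pair of ring bonds. Here, C9-C1 has made 27% of its change in bond order at the transition state of the loss of carbon dioxide path, and C4-O8 has made 85% of its change in bond order.

Next, the heights of the two saddle points, and the convention for all energies from here on: unless something else is named, an energy here is an electronic energy at ωB97M-V/def2-TZVP on geometries from B3LYP-D3(BJ)/def2-SVP in the gas phase, and a barrier is counted from the reactant at its lowest located minimum. Crossing the fork, from the loss of carbon dioxide path to the loss of a ketene path the barrier in electronic energy above the reactant at its lowest located minimum at ωB97M-V/def2-TZVP//B3LYP-D3(BJ)/def2-SVP in the gas phase goes up by 15.5 kcal/mol, from 36.1 kcal/mol to 51.6 kcal/mol. On these barriers, the loss of carbon dioxide path is favoured over the loss of a ketene path, of the paths computed.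

What sets the two transition states apart? Start with how far the breaking pairs have come overall: the mean share of their change in bond order that the two breaking bonds have made at the transition state of the loss of a ketene path, 50%, is smaller than that at the transition state of the loss of carbon dioxide path, 56%. And their place along each path? The transition state is central in both paths. How evenly do the two breaking bonds move within each structure? Here, the synchronicity at the transition state of the loss of carbon dioxide path, 0.48, is smaller than that at the transition state of the loss of a ketene path, 0.62.

Which bond of each pair has moved on further? For the ketene branch, at the transition state of the loss of a ketene path, C9-C4 is further along than O8-C1. For the other branch, at the transition state of the loss of carbon dioxide path, C4-O8 is further along than C9-C1. Both of the bonds named there end on C4, the carbon with the two aryl groups.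

Then the two sides of each reaction, taken as separate molecules: the reaction energy in electronic energy between the separate, relaxed molecules of the two sides at ωB97M-V/def2-TZVP//B3LYP-D3(BJ)/def2-SVP in the gas phase on the loss of a ketene path, 25.8 kcal/mol, is higher than that on the loss of carbon dioxide path, -11.1 kcal/mol.

One last look at the barriers, this time from the geometry calculation itself: the barrier in electronic energy above the reactant at its lowest located minimum at B3LYP-D3(BJ)/def2-SVP in the gas phase on the loss of a ketene path, 42.2 kcal/mol, is higher than that on the loss of carbon dioxide path, 28.5 kcal/mol.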